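Notes on this one, beginning with the groups on and next to the reacting atoms: `O=C(C[C@@:8]1([Cl:4])[N:3]=[N:1]1)C(F)(F)F>>O=C(C[C:8][Cl:4])C(F)(F)F.[N:3]#[N:1]`. As drawn, from left to right, this step is a loss of dinitrogen from a diazirine to a carbene.

The reactant `O=C(C[C:8]1([Cl:4])[N:3]=[N:1]1)C(F)(F)F` contains a three-membered ring of one carbon and two nitrogens, with a double bond between the two nitrogens. The ring carbon is C8, and the nitrogens are N3 and N1. C8 has four bonds as drawn: one to N3, one to N1, one to the chlorine Cl4, and one to a methylene carbon. N3 and N1 carry no substituent at all; each is bonded to C8 and to the other nitrogen. Every group on the ring therefore sits on C8. The methylene group next to C8 has its other bond to a ketone carbonyl carbon, and that carbonyl carbon also carries a trifluoromethyl group. Worth remembering when redrawing this: the chlorine and the carbon chain share the one ring carbon, and the carbonyl group stands one carbon away from it.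

Now the changes. Two bonds break, C8-N3 and C8-N1, and both of them start from the same carbon. N3-N1 rises to a triple bond. One molecule is drawn on the left and two on the right. The two nitrogens leave as `N#N`, bonded to each other alone. The other product is the carbene `O=C(C[C:8][Cl:4])C(F)(F)F`, in which C8 bears two substituents, Cl4 and the methylene carbon, with the ketone and the trifluoromethyl group drawn as they were in the reactant.

Counted from the reactant at its lowest located minimum; in this class one molecule passes through the saddle point; all at B3LYP-D3(BJ)/def2-SVP in the gas phase, the geometries and harmonic frequencies too. The energy that vibrations keep at absolute zero, the zero-point energy, differs between starting point and saddle point: that difference is added. This reaction's barrier: 34.1 kcal/mol in electronic energy, 32.1 kcal/mol with zero-point energy; the correction is -2.0 kcal/mol. Four in five of 53 counted reactions of the class show a correction from -2.4 kcal/mol to -1.7 kcal/mol, median -2.0 kcal/mol. A margin of 0.4 kcal/mol around the electronic barrier less 2.0 kcal/mol took in at least four in five of these reactions: keep it for a further reaction. For this reaction the median correction gives 32.1 kcal/mol, the computed barrier 32.1 kcal/mol: a gap of 0.0 kcal/mol, inside the margin.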